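Student: When somebody quotes "the barrier" of this cycloaddition, which number is meant?

Tutor: Let us look at the molecules before any number. In `CC(=O)[CH:9]=[N+:2]=[N-:1]` the carbon C9 carries an acetyl group and the diazo unit N2 and N1, with N1 at the open end. In `NC(=O)[CH:7]=[CH2:3]` the carbon C7 bears the amide group, and C3 is the methylene end. In the product `CC(=O)[C@H:9]1[N:2]=[N:1][CH2:3][C@H:7]1C(N)=O` C9-C7 is a new bond and N1-C3 is a new bond, and the two carbonyl-bearing carbons stand next to each other in the ring.

From the structures alone, the forecaster reasoned that the acetyl group would draw electron density from C9 and make the dipole a poorer partner than a plain diazoalkane, so that the barrier should lie above that of the simple case. It reasoned that two sigma bonds would replace two pi bonds, and that the ring should keep a nitrogen-nitrogen double bond. The reaction was therefore expected to release energy, with some of it given back by the lost conjugation between acetyl and diazo groups.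

Now a convention is needed: barriers are counted from the separated molecules; unless something else is named they are given in electronic energy, in the gas phase, at ωB97M-V/def2-TZVP//B3LYP-D3(BJ)/def2-SVP. For this saddle point the calculation finds a 14.1 kcal/mol barrier in electronic energy above the separated molecules at ωB97M-V/def2-TZVP//B3LYP-D3(BJ)/def2-SVP in the gas phase. On the height of the climb, the blind forecast of 17.0 kcal/mol for the barrier in electronic energy above the separated molecules at ωB97M-V/def2-TZVP//B3LYP-D3(BJ)/def2-SVP in the gas phase lies 2.9 kcal/mol over the calculated value. The blind forecast of -31.0 kcal/mol for the reaction energy in electronic energy between the separate, relaxed molecules of the two sides at ωB97M-V/def2-TZVP//B3LYP-D3(BJ)/def2-SVP in the gas phase lies 1.2 kcal/mol over the calculated value and counts as a hit.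

That was the bare electronic energy. Zero-point energy is the vibrational energy that a molecule keeps even in its lowest vibrational state. With it included we have a 16.1 kcal/mol barrier in electronic energy with zero-point energy above the separated molecules at ωB97M-V/def2-TZVP//B3LYP-D3(BJ)/def2-SVP in the gas phase. The next kind is enthalpy, which comes out as a 15.1 kcal/mol barrier in enthalpy above the separated molecules at ωB97M-V/def2-TZVP//B3LYP-D3(BJ)/def2-SVP in the gas phase. Then free energy: going from electronic energy to free energy (harmonic, 1 atm) at B3LYP-D3(BJ)/def2-SVP in the gas phase raises the barrier, counted from the separated molecules, by 15.4 kcal/mol. Changing the standard state leaves a 27.6 kcal/mol barrier in free energy (harmonic, 1 M) above the separated molecules at ωB97M-V/def2-TZVP//B3LYP-D3(BJ)/def2-SVP in the gas phase, and with the other treatment of the low modes one obtains a 28.0 kcal/mol barrier in free energy (low modes after Grimme, 1 M) above the separated molecules at ωB97M-V/def2-TZVP//B3LYP-D3(BJ)/def2-SVP in the gas phase.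

Next keep the geometries and change the level: the barrier in electronic energy above the separated molecules in the gas phase, always with the saddle point and the minima on both sides as optimised at B3LYP-D3(BJ)/def2-SVP, comes to 9.2 kcal/mol at B3LYP-D3(BJ)/def2-SVP, 10.7 kcal/mol at M06-2X/6-31G(d), 11.6 kcal/mol at PBE0-D3(BJ)/def2-TZVP, 14.4 kcal/mol at ωB97X-D/6-311+G(d,p) and 14.1 kcal/mol at ωB97M-V/def2-TZVP.

The medium comes at the end. For toluene, going from the gas phase to the SMD (solvation model based on density) continuum model of toluene at B3LYP-D3(BJ)/def2-SVP, in electronic energy, raises the barrier, counted from the separated molecules, by 1.9 kcal/mol. For acetonitrile, going from the gas phase to the SMD (solvation model based on density) continuum model of acetonitrile at B3LYP-D3(BJ)/def2-SVP, in electronic energy, raises the barrier, counted from the separated molecules, by 3.1 kcal/mol.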